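A: On seeing the structures, the forecaster thought of an electrocyclic opening of the small ring. Here is the reactant, `C[C:4]1=[N:6][CH2:2][C:8]1=O`, a ring of four atoms as drawn: C4, N6, C2 and C8, with a methyl group on C4 and an oxygen on C8.

B: And the product?

A: `C[C:4]([N:6]=[CH2:2])=[C:8]=O`. The ring is gone. C2-C8 breaks. C4-C8 rises to a double bond, C4-N6 drops to a single bond, and C2-N6 rises to a double bond. C8 ends up as the middle carbon of a ketene unit, and C2 as the methylene end of an imine.

B: How did the forecaster get from there to a barrier?

A: The forecaster reasoned that opening the ring should relieve the tight angles at its two trigonal carbons. It reasoned further that the open product should gain a conjugated chain from the imine to the ketene. The forecaster also argued that the lone pair on N6 could assist the developing ketene at C8, and that this should make the opening easier than in an all-carbon ring with the same carbonyl group. The methyl group on C4 was expected to do no harm.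

B: And for the geometry?

A: The forecaster pictured the breaking bond as stretched past ordinary bonding at the top of the path, yet it expected the two carbons to be still within reach of each other. From that stretch the forecaster concluded that the transition state should be central.

B: Then take the breaking bond as the starting point of the calculated results. How long is it before anything happens, and how long at the top?

A: The optimised ring has a C2-C8 distance of 1.55 Å at the reactant end of the path. The saddle point, where the reacting atoms form a ring of four atoms, carries a single imaginary frequency of 716i cm-1 and shows a C2-C8 distance of 2.15 Å at the transition state. On that length, the forecast of 2.05 Å for C2-C8 is 0.10 Å shorter than the calculated value and counts as a hit.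

B: A length alone says nothing about the three bonds that only change order. What do the bond orders look like?

A: A word on definitions: charges are IAO charges and bond orders are Wiberg bond orders in the IAO basis, at B3LYP-D3(BJ)/def2-SVP. The breaking bond keeps a bond order of 0.43 for C2-C8 at the transition state. Around the ring the calculation finds a bond order of 1.20 for C4-C8, a bond order of 1.52 for C4-N6 and a bond order of 1.35 for C2-N6.

B: Do the two carbons that part pick up charge?

A: For the carbonyl carbon the analysis has C8 with a charge of 0.35 e at the reactant end of the path and C8 with a charge of 0.30 e at the transition state. The methylene carbon appears as C2 with a charge of -0.20 e at the reactant end of the path and C2 with a charge of -0.24 e at the transition state.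

B: Is there any stop along the way?

A: The path runs in one stage.

B: How far along that path does the saddle point sit?

A: Judged by the breaking bond, C2-C8 has covered 58% of the way to its product bond order at the transition state. The blind forecast that the transition state would be central holds: the transition state is central.

B: That leaves the energies. Under which convention?

A: For everything that comes now, the level is M06-2X/def2-TZVP//B3LYP-D3(BJ)/def2-SVP in the gas phase and the energies are given in electronic energy, unless something else is named; a barrier is counted from the minimum at the reactant end of the path. Between ring and open chain there is a 6.1 kcal/mol reaction energy in electronic energy between the minima at the two ends of the path at M06-2X/def2-TZVP//B3LYP-D3(BJ)/def2-SVP in the gas phase.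

B: And the height of the climb?

A: The ring opening has a barrier of 34.2 kcal/mol in electronic energy above the minimum at the reactant end of the path at M06-2X/def2-TZVP//B3LYP-D3(BJ)/def2-SVP in the gas phase. Against that number, the blind forecast of 26.0 kcal/mol for the barrier in electronic energy above the minimum at the reactant end of the path at M06-2X/def2-TZVP//B3LYP-D3(BJ)/def2-SVP in the gas phase lies 8.2 kcal/mol under the calculated value.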